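What does the arrangement at the saddle point of this step look like, and how high does it stand?

The reaction as drawn: `COc1ccc2c(c1)c1c(n2C)CC[C@]2([OH:9])c3c(C=O)cccc3[C@H]12.Cn1cc[n+:2]([C:8](C)=O)c1.CC(=O)[O-:4]>>COc1ccc2c(c1)c1c(n2C)CC[C@]2([O:9][C:8](C)=O)c3c(C=O)cccc3[C@H]12.CC(=O)[OH:4].Cn1cc[n:2]c1`

As drawn, the step is an acyl transfer from an acyl imidazolium ion to an alcohol, with a carboxylate taking the proton.

The labels show what has to be followed. In the substrate, O9 carries H9 and is bonded to a ring carbon with three further carbon neighbours. One of these neighbours belongs to the benzene ring that also bears an aldehyde group. In the acetyl methylimidazolium, C8 is the acetyl carbon, bonded to N2, a methyl group and a carbonyl oxygen, and N2 bears the formal positive charge. In the acetate, O4 bears the formal negative charge. Between the two sides of the equation, O9-C8 forms and H9-O4 forms; C8-N2 breaks and O9-H9 breaks.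

What has to be known at the saddle point? Is H9 nearer to O9 or to O4? How close does O9 lie to C8, and what remains of the link between C8 and N2? Answering these takes reference lengths as well. The reactant has C8-N2 of length 1.46 Å at the reactant end of the path and O9-H9 measuring 1.01 Å at the path's reactant end. The product has an O9-C8 separation of 1.35 Å at the product end of the path and H9-O4 measuring 0.98 Å at the product end of the path. Between these pictures, the saddle point shows lengths of 2.06 Å for O9-C8 and 1.10 Å for H9-O4 and 1.50 Å for C8-N2 and 1.36 Å for O9-H9 at the transition state.

Lengths give the distances between atoms, but how much bonding do those distances carry? GFN2-xTB gave the bond orders, of Wiberg's kind. For the forming bonds, the saddle point has a bond order of 0.26 for O9-C8 at the saddle point and a bond order of 0.58 for H9-O4. For the breaking bonds, it has a bond order of 0.84 for C8-N2 and a bond order of 0.24 for O9-H9.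

What does this arrangement cost in energy? OrbMol v2 (a neural network potential) produced both geometries and energies. The potential aims to copy ωB97M-V/def2-TZVPD. A small network taught on like steps at the potential's target DFT level adjusted the electronic energies and left the geometries unchanged. For the energies, barriers are counted from the starting minimum, as gas-phase electronic energy; at the start of the path the molecules form one complex. The climb to this saddle point comes out as a barrier of 5.7 kcal/mol. The start is one located arrangement of the partners, in one conformer, which need not be the lowest.

And how do the two sides of the step compare? The calculation separates them by a reaction energy that comes to -19.5 kcal/mol, from start to end of the path, the products lying together as one complex. The electronic energies include no zero-point energy, while a hydrogen moves in this step. The path ends with the imidazole off the carbon, and a shallow adduct in between cannot be ruled out at the reference level.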